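Given the step `CO/[CH:1]=[N:4]/[CH2:6]C>>CO[C-:1]=[N+:4]=[CH:6]C.[H][H]`, with H6-H1 to be made and C1-H1 and C6-H6 to be broken, what barrier does the calculation give in two treatments, and where does this step stand among steps of its kind? A hydrogen-hydrogen bond forms, two carbon-hydrogen bonds break and a carbon-nitrogen single bond becomes a double bond: this step and the other members of its class, steps that start from one molecule, taken from two public data sets and computed anew, share this pattern of bonds. The class takes in which changing bonds share an atom and leaves out all else in a structure; in size the members go up to 7 non-hydrogen atoms.

The reactant, `C[CH2:6]/[N:4]=[CH:1]/OC`, is one open-chain molecule with six non-hydrogen atoms. It holds a double bond between C1 and N4. C1 carries a methoxy group and the hydrogen H1. N4 carries an ethyl group through a single bond to C6, and C6 bears a methyl group, the hydrogen H6 and a second hydrogen. The two departing hydrogens stand on C1 and C6, and these two carbons are both bonded to N4, which lies between them. H1 and H6 leave joined to each other as one molecule of dihydrogen, `[H][H]`, through the new bond H6-H1. The other product is `C[CH:6]=[N+:4]=[C-:1]OC`, in which C6-N4 rises to a double bond. N4 now bears two double bonds and a formal positive charge, C1 bears the methoxy group and a formal negative charge with no hydrogen left, and C6 bears the methyl group and one hydrogen.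

On geometries from B3LYP-D3(BJ)/def2-SVP throughout: electronic energies in the gas phase, with barriers from the minimum at the reactant end of the path. The barrier of this step: 77.1 kcal/mol at B3LYP/def2-SVP; 76.0 kcal/mol at B3LYP-D3(BJ)/def2-SVP; the move, -1.1 kcal/mol. The class's own record, 49 steps computed alike: a median move of -1.6 kcal/mol, eight of ten from -2.1 kcal/mol to -1.2 kcal/mol: this step lies over the upper end of that span. For a next step of this class computed alike, add the class's median to its barrier at B3LYP/def2-SVP and allow 0.5 kcal/mol either way for the barrier at B3LYP-D3(BJ)/def2-SVP: eight of ten or more of the counted steps lay inside. If nothing is added, this step's barrier at B3LYP/def2-SVP is 1.1 kcal/mol off the one at B3LYP-D3(BJ)/def2-SVP; adding the median gives 75.5 kcal/mol and leaves 0.5 kcal/mol: within the allowance; that allowance is the span's longer side from the median: a step can lie beyond the end nearer the median and within the allowance. This step belongs to the 49 steps counted.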